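`c1cc([C:8]2(c3ccncc3)[N:6]=[N:2][CH2:4][S:9]2)ccn1`

How far does the barrier of this step differ from level to level when the geometries stay the same?

Start with the reactant, a ring of five members: two carbons, two nitrogens and a sulfur. C8 carries two pyridine rings, each joined through the ring carbon opposite its nitrogen, and C8 is bonded to N6 and S9. C4 is a methylene group between N2 and S9. N2 and N6 are joined by a double bond.

The reaction as drawn is `c1cc([C:8]2(c3ccncc3)[N:6]=[N:2][CH2:4][S:9]2)ccn1>>c1cc([C-:8](c2ccncc2)[S+:9]=[CH2:4])ccn1.[N:6]#[N:2]`.

Read the two sides against each other. C4-N2 and N6-C8 break, which opens the ring at two places and lets N2 and N6 leave as dinitrogen. C4-S9 rises to a double bond, and N2-N6 to a triple bond. In the remaining fragment, C8 bears a formal negative charge and S9 a formal positive one, and both pyridine rings stay on C8.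

As drawn, from left to right, this step is a loss of dinitrogen from a 2,5-dihydro-1,3,4-thiadiazole to a reactive thiocarbonyl ylide, which goes on to a thiirane in the Barton-Kellogg olefination.

The saddle point and the minima on both sides were optimised at B3LYP-D3(BJ)/def2-SVP in the gas phase. Every other level here is a single point on those geometries. What does going from the geometry's own level to each of the others do to the barrier, and what height does each level then give?

For all that comes, energies are given in electronic energy at B3LYP-D3(BJ)/def2-SVP in the gas phase, unless something else is named, and a barrier is counted from the reactant at its lowest located minimum.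

Begin with the two levels that keep the functional of the geometry's own level and change the basis set. Set against B3LYP-D3(BJ)/def2-SVP, B3LYP-D3(BJ)/6-31G(d)//B3LYP-D3(BJ)/def2-SVP moves the barrier, counted from the reactant at its lowest located minimum, by 0.2 kcal/mol, which counts as about the same, both in electronic energy in the gas phase. Next, set against B3LYP-D3(BJ)/def2-SVP, B3LYP-D3(BJ)/def2-TZVP//B3LYP-D3(BJ)/def2-SVP lowers the barrier, counted from the reactant at its lowest located minimum, by 4.1 kcal/mol, both in electronic energy in the gas phase. The remaining level differs in both functional and basis set. Set against B3LYP-D3(BJ)/def2-SVP, M06-2X/6-311+G(d,p)//B3LYP-D3(BJ)/def2-SVP raises the barrier, counted from the reactant at its lowest located minimum, by 4.7 kcal/mol, both in electronic energy in the gas phase.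

Now for the heights themselves. The geometry's own level shows a barrier of 19.3 kcal/mol in electronic energy above the reactant at its lowest located minimum at B3LYP-D3(BJ)/def2-SVP in the gas phase. In the same order of levels, the calculation next has a barrier of 19.1 kcal/mol in electronic energy above the reactant at its lowest located minimum at B3LYP-D3(BJ)/6-31G(d)//B3LYP-D3(BJ)/def2-SVP in the gas phase. Then comes a barrier of 15.2 kcal/mol in electronic energy above the reactant at its lowest located minimum at B3LYP-D3(BJ)/def2-TZVP//B3LYP-D3(BJ)/def2-SVP in the gas phase. Last stands a barrier of 24.0 kcal/mol in electronic energy above the reactant at its lowest located minimum at M06-2X/6-311+G(d,p)//B3LYP-D3(BJ)/def2-SVP in the gas phase.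

And what separates the two ends of the step, the reactant on one side and the fragment with dinitrogen on the other? The geometry's own level has a reaction energy of 1.7 kcal/mol in electronic energy between the separate, relaxed molecules of the two sides at B3LYP-D3(BJ)/def2-SVP in the gas phase. Next comes a reaction energy of 5.4 kcal/mol in electronic energy between the separate, relaxed molecules of the two sides at B3LYP-D3(BJ)/6-31G(d)//B3LYP-D3(BJ)/def2-SVP in the gas phase. Then there is a reaction energy of -8.0 kcal/mol in electronic energy between the separate, relaxed molecules of the two sides at B3LYP-D3(BJ)/def2-TZVP//B3LYP-D3(BJ)/def2-SVP in the gas phase. Last stands a reaction energy of 1.7 kcal/mol in electronic energy between the separate, relaxed molecules of the two sides at M06-2X/6-311+G(d,p)//B3LYP-D3(BJ)/def2-SVP in the gas phase. Outside that comparison, ωB97M-V/def2-TZVP, which benchmarks usually find more accurate, gives this step a reaction energy of -1.0 kcal/mol on the same geometries. In electronic energy the step then lies too near zero to be called uphill or downhill. ωB97M-V/def2-TZVP also gives this step a barrier of 24.7 kcal/mol, though it may overshoot there.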